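Reading the scheme `N#CC[N:2]=[N+:4]=[N-:6].CC(=O)[C:8]1=[CH:1]C(=O)C=CC1=O>>CC(=O)[C@@:8]12C(=O)C=CC(=O)[C@@H:1]1[N:2](CC#N)[N:4]=[N:6]2`, I start with the bonds: N2-C1 forms and N6-C8 forms. No bond is lost outright. C1-C8 drops to a single bond, and N2-N4 drops to a single bond.

The azide `N#CC[N:2]=[N+:4]=[N-:6]` carries a cyanomethyl group on N2, with N4 in the middle of the three nitrogens and N6 at the free end. The partner `CC(=O)[C:8]1=[CH:1]C(=O)C=CC1=O` is a six-membered ring with two ring carbonyl groups; in it C1 carries a hydrogen and C8 carries the acetyl group. N2 ends up on the carbon with the hydrogen, and N6 ends up on the carbon with the acetyl group. The product is `CC(=O)[C@:8]12[N:6]=[N:4][N:2](CC#N)[C@H:1]1C(=O)C=CC2=O`, where the new ring of five atoms, C1, N2, N4, N6 and C8, shares C1-C8 with the old ring.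

As drawn, from left to right, this step is a 1,3-dipolar cycloaddition of an azide to an alkene.

The optimised saddle point has the shape called s-cis: the oxygen of the non-reacting carbonyl group on C8 lies on the same side of its bond to C8 as the double bond C1-C8.

When somebody quotes me a barrier, I have a few plain questions. How high is the climb to that saddle point? What is it counted from? How much does the number move when the same structures go through another method for the energy? And where does the product end up against the starting pair?

For what comes next, I take the setting, unless another is named: electronic energy, ωB97M-V/def2-TZVP//B3LYP-D3(BJ)/def2-SVP, the gas phase, with a barrier measured from the separated molecules. The climb to the saddle point comes out as a 10.0 kcal/mol barrier at ωB97M-V/def2-TZVP//B3LYP-D3(BJ)/def2-SVP in the gas phase, in electronic energy, above the separated molecules.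

Now the method, with the structures left alone: one set of structures, the saddle point and the minima on both sides as optimised at B3LYP-D3(BJ)/def2-SVP, gives a barrier in electronic energy above the separated molecules in the gas phase of 3.9 kcal/mol at B3LYP-D3(BJ)/def2-SVP, 14.5 kcal/mol at B3LYP/6-31G(d), 7.7 kcal/mol at M06-2X/6-31G(d), 7.9 kcal/mol at PBE0-D3(BJ)/def2-TZVP and 10.0 kcal/mol at ωB97M-V/def2-TZVP.

I like to see each of those numbers set against the method that built the structures. Here is the case with the widest gap in that list: with B3LYP-D3(BJ)/def2-SVP as the reference, B3LYP/6-31G(d)//B3LYP-D3(BJ)/def2-SVP gives a barrier, counted from the separated molecules, that is 10.6 kcal/mol higher, in electronic energy in the gas phase. The next method on my page gives its own gap: with B3LYP-D3(BJ)/def2-SVP as the reference, M06-2X/6-31G(d)//B3LYP-D3(BJ)/def2-SVP gives a barrier, counted from the separated molecules, that is 3.8 kcal/mol higher, in electronic energy in the gas phase. One more comparison of the same kind remains: with B3LYP-D3(BJ)/def2-SVP as the reference, PBE0-D3(BJ)/def2-TZVP//B3LYP-D3(BJ)/def2-SVP gives a barrier, counted from the separated molecules, that is 4.0 kcal/mol higher, in electronic energy in the gas phase.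

That leaves the far end of the path, the product itself.

The step ends with a -18.9 kcal/mol reaction energy at ωB97M-V/def2-TZVP//B3LYP-D3(BJ)/def2-SVP in the gas phase, in electronic energy, between the minima at the two ends of the path.

The same path shows a -14.0 kcal/mol reaction energy at B3LYP-D3(BJ)/def2-SVP in the gas phase, in electronic energy, between the minima at the two ends of the path.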